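Which bonds change in `CC[S@@:6]([CH2:8][CH3:1])=[N:4]C(=O)C(F)F>>[CH2:1]=[CH2:8].CC[S:6][NH:4]C(=O)C(F)F`, and how high is the barrier of that step?

Three bonds are drawn as made or broken: H1-N4 forms, H1-C1 breaks and C8-S6 breaks. The step drawn here, read from left to right, is a syn elimination of a sulfilimine over five centres, the nitrogen taking the beta hydrogen, giving an alkene and a sulfenamide. The reactant `CC[S:6]([CH2:8][CH3:1])=[N:4]C(=O)C(F)F` has a sulfur, S6, that carries two ethyl groups and a double bond to N4. One of those ethyl groups is the reacting one: S6 holds its methylene carbon C8, and C8 is joined to the methyl carbon C1, which bears H1. N4 carries an acyl group, whose carbonyl carbon is joined to a difluoromethyl group. H1 passes from C1 to N4. C1-C8 rises to a double bond, and the two carbons leave as ethene, `[CH2:1]=[CH2:8]`. The other product, `CC[S:6][NH:4]C(=O)C(F)F`, has S6 joined by a single bond to N4, and N4 now bears the former H1 beside the acyl group.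

The level is B3LYP-D3(BJ)/def2-SVP throughout, and the kind of energy is electronic; no structure was relaxed in a solvent model: each such model acts on the gas-phase geometries as they are; the zero of every barrier is the reactant at its lowest located minimum. This step has a barrier of 23.1 kcal/mol in the gas phase and one of 25.4 kcal/mol in a conductor-like polarizable continuum model of toluene; the shift with the change of medium is +2.3 kcal/mol. Looking at all 75 counted steps of this class, the same change of medium shifts the barrier by +1.7 kcal/mol in the median, and by +0.7 kcal/mol to +2.5 kcal/mol in eight of ten; this step is one of the counted; it lies within that span. If a further step of this class is in question, the estimate of the barrier in the conductor-like model of toluene is the value in the gas phase plus 1.7 kcal/mol; that estimate has a margin of 1.0 kcal/mol, the farthest that the span runs from its median; the margin is on the shift alone, not on how true the continuum model is; with 1.0 kcal/mol of margin on 1.7 kcal/mol, eight cases of ten share the sign of the shift, while its size runs from +0.7 kcal/mol to +2.5 kcal/mol. This step's barrier by the rule is 23.1 kcal/mol plus 1.7 kcal/mol, which is 24.8 kcal/mol, while the conductor-like model of toluene gives 25.4 kcal/mol, and that leaves 0.6 kcal/mol, inside the margin; had nothing been added, 2.3 kcal/mol would lie between the two. This step's gas-phase barrier is better taken from ωB97M-V/def2-TZVP, which on the same geometries gives 35.2 kcal/mol.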